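The question is how high the barrier of the step `C=C/[CH:6]=[C:2](O[Si](C)(C)C)\[CH:8]=[CH:5]/[CH3:9]>>C=C[CH2:6]/[C:2](O[Si](C)(C)C)=[CH:8]\[CH:5]=[CH2:9]` stands at each level of theory applied to one set of optimised structures, and what shift each level brings against the level of those structures.

H9-C6 has to form and H9-C9 has to break. The hydrogen H9 leaves the methyl end C9 and arrives on C6, the carbon that carries the vinyl group. Along the chain, C5-C8 drops to a single bond and C9-C5 rises to a double bond, while C2-C6 drops to a single bond and C8-C2 rises to a double bond. The trimethylsilyloxy group stays on C2.

As drawn, from left to right, this step is a [1,5]-sigmatropic hydrogen shift.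

The saddle point and the minima on both sides were optimised at B3LYP-D3(BJ)/def2-SVP, and every other level here is a single point on those geometries. What barrier does the geometry's own level give, and what reaction energy? Which way, and by how much, does each other level shift that barrier?

Unless something else is named, an energy here is an electronic energy at B3LYP-D3(BJ)/def2-SVP in the gas phase, and a barrier is counted from the reactant at its lowest located minimum. For the passage of H9 from C9 to C6, the calculation finds a barrier of 38.6 kcal/mol in electronic energy above the reactant at its lowest located minimum at B3LYP-D3(BJ)/def2-SVP in the gas phase. Between the two sides of the step stands a reaction energy in electronic energy between the separate, relaxed molecules of the two sides at B3LYP-D3(BJ)/def2-SVP in the gas phase that comes to 5.5 kcal/mol.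

The first single point comes now. The saddle point lies at a barrier of 40.3 kcal/mol in electronic energy above the reactant at its lowest located minimum at B3LYP/def2-SVP//B3LYP-D3(BJ)/def2-SVP in the gas phase. The two sides are separated by a reaction energy in electronic energy between the separate, relaxed molecules of the two sides at B3LYP/def2-SVP//B3LYP-D3(BJ)/def2-SVP in the gas phase that comes to 3.8 kcal/mol. Going from B3LYP-D3(BJ)/def2-SVP to B3LYP/def2-SVP//B3LYP-D3(BJ)/def2-SVP, in electronic energy in the gas phase, raises the barrier, counted from the reactant at its lowest located minimum, by 1.8 kcal/mol.

Next in line is a change of basis set. What does it give for the same saddle point? The step meets a barrier of 39.8 kcal/mol in electronic energy above the reactant at its lowest located minimum at B3LYP-D3(BJ)/def2-TZVP//B3LYP-D3(BJ)/def2-SVP in the gas phase. For the two sides there is a reaction energy in electronic energy between the separate, relaxed molecules of the two sides at B3LYP-D3(BJ)/def2-TZVP//B3LYP-D3(BJ)/def2-SVP in the gas phase that comes to 4.7 kcal/mol. Going from B3LYP-D3(BJ)/def2-SVP to B3LYP-D3(BJ)/def2-TZVP//B3LYP-D3(BJ)/def2-SVP, in electronic energy in the gas phase, raises the barrier, counted from the reactant at its lowest located minimum, by 1.2 kcal/mol.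

On that basis set a different functional comes in. The migration of H9 now has a barrier of 37.1 kcal/mol in electronic energy above the reactant at its lowest located minimum at PBE0-D3(BJ)/def2-TZVP//B3LYP-D3(BJ)/def2-SVP in the gas phase. Reactant and product stand apart by a reaction energy in electronic energy between the separate, relaxed molecules of the two sides at PBE0-D3(BJ)/def2-TZVP//B3LYP-D3(BJ)/def2-SVP in the gas phase that comes to 4.4 kcal/mol. Going from B3LYP-D3(BJ)/def2-SVP to PBE0-D3(BJ)/def2-TZVP//B3LYP-D3(BJ)/def2-SVP, in electronic energy in the gas phase, lowers the barrier, counted from the reactant at its lowest located minimum, by 1.4 kcal/mol.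

The last two single points share one functional and differ in basis set. Here the saddle point carries a barrier of 40.5 kcal/mol in electronic energy above the reactant at its lowest located minimum at M06-2X/6-31G(d)//B3LYP-D3(BJ)/def2-SVP in the gas phase. The two sides show a reaction energy in electronic energy between the separate, relaxed molecules of the two sides at M06-2X/6-31G(d)//B3LYP-D3(BJ)/def2-SVP in the gas phase that comes to 5.0 kcal/mol. Going from B3LYP-D3(BJ)/def2-SVP to M06-2X/6-31G(d)//B3LYP-D3(BJ)/def2-SVP, in electronic energy in the gas phase, raises the barrier, counted from the reactant at its lowest located minimum, by 2.0 kcal/mol.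

One single point remains. The step at this point has a barrier of 40.5 kcal/mol in electronic energy above the reactant at its lowest located minimum at M06-2X/6-311+G(d,p)//B3LYP-D3(BJ)/def2-SVP in the gas phase. Its two sides are separated by a reaction energy in electronic energy between the separate, relaxed molecules of the two sides at M06-2X/6-311+G(d,p)//B3LYP-D3(BJ)/def2-SVP in the gas phase that comes to 3.5 kcal/mol. Going from B3LYP-D3(BJ)/def2-SVP to M06-2X/6-311+G(d,p)//B3LYP-D3(BJ)/def2-SVP, in electronic energy in the gas phase, raises the barrier, counted from the reactant at its lowest located minimum, by 2.0 kcal/mol.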